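Which groups sit on the reacting atoms as drawn? The step is drawn as `[BH3-:5][NH3+:8].c1cc([C:3](C2CC2)=[O:4])co1>>[BH2:5][NH2:8].c1cc([C@@H:3](C2CC2)[OH:4])co1`.

The step drawn here, read from left to right, is a transfer of two hydrogens from an amine borane to a carbonyl group.

What does the amine borane bring? Boron B5 carries three hydrogens, H5 among them, and a formal negative charge. Nitrogen N8, bonded to B5, carries three hydrogens, H8 among them, and a formal positive charge.

What does the carbonyl partner bring? It is a ketone. Carbon C3 is double-bonded to oxygen O4 and bears a cyclopropane ring and a furan ring. The furan ring is attached through a ring carbon that has no bond to the ring oxygen. Neither C3 nor O4 bears a hydrogen.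

Which bonds change? Two bonds form, H5-C3 and H8-O4, and two break, B5-H5 and H8-N8. C3-O4 drops to a single bond.

What is new in the products? C3 now bears the former H5 beside its two rings and is a stereocentre, and O4 bears the former H8 as a hydroxyl group. In the other product, B5 and N8 each carry two hydrogens and no formal charge.

Measured from the separated molecules, the two barriers share one level, B3LYP-D3(BJ)/def2-SVP, which also gave geometries and harmonic frequencies; each gas counts as ideal, 1 atm, 298.15 K; in this class two molecules meet at the saddle point. To reach a free energy of activation the electronic barrier is corrected for zero-point energy, for thermal enthalpy and, through minus the temperature times its change, for entropy. For this step the calculation gives 4.8 kcal/mol in electronic energy and 14.4 kcal/mol in free energy: its correction is +9.6 kcal/mol. +12.0 kcal/mol is the entropy term by itself: where two molecules moved and turned freely, one unit does so at the saddle point, and the rest has become vibration. In the 55 steps counted for this class the median correction is +10.3 kcal/mol, four in five from +9.6 kcal/mol to +11.4 kcal/mol; this step's correction lies at the lower end of that range. With only the electronic barrier of a further step in hand: add 10.3 kcal/mol, keep 1.1 kcal/mol as margin; at least four of five counted steps lay inside. Here: 4.8 kcal/mol plus 10.3 kcal/mol makes 15.1 kcal/mol, against 14.4 kcal/mol computed: 0.7 kcal/mol apart, inside the margin.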